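The forecaster could see the structures, the bonds that change, the level, the medium and the question asked, and it could see no number of the calculation. The reaction as drawn is `[CH2:2]=[O+:6][O-:9].CC(=O)c1ccc([CH:5]=[CH2:8])cc1>>CC(=O)c1ccc([C@@H:5]2[O:9][O:6][CH2:2][CH2:8]2)cc1`. As drawn, from left to right, this step is a 1,3-dipolar cycloaddition of a carbonyl oxide to an alkene. Partner A is `[CH2:2]=[O+:6][O-:9]`, which bears C2, O6 and O9, and partner B is `[CH2:8]=[CH:5]c1ccc(C(C)=O)cc1`, which bears C5 and C8.

The structures themselves can be read without any computation. In partner A, C2 is double-bonded to O6, which carries the formal positive charge, and O9 carries the formal negative charge. In partner B, a benzene ring bears an acetyl group and, in the para position, a vinyl group, with C5 on the ring and C8 as the terminal methylene. Two bonds form, C2-C8 and O9-C5. The C2-O6 bond drops to a single bond, and the C8-C5 bond drops to a single bond. The product carries a five-membered ring with two adjacent oxygens.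

The forecaster reasoned that partner A was a very reactive dipole with a small gap between its frontier orbitals. It reasoned that the complex of the two partners already stood close in geometry to the transition state. From this the forecaster expected a low barrier above the complex and an early transition state with both new bonds still long. The forecaster argued that C8 carried the largest coefficient in both frontier orbitals of the vinyl group, so that C2 should engage it first. It thought that C5 would develop some electron deficiency or radical character, and it reasoned that the aryl ring would spread that character. The carbon-carbon bond should then be the shorter of the two new contacts, and the carbon-oxygen bond should be distinctly longer.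

The calculation takes over at this point, and its conventions need stating. Unless something else is named, an energy here is an electronic energy at ωB97M-V/def2-TZVP on geometries from B3LYP-D3(BJ)/def2-SVP in the gas phase, and a barrier is counted from the complex of the two partners. For the height of the step, on the geometries optimised at B3LYP-D3(BJ)/def2-SVP, the saddle point's and those of the minima on both sides, the barrier in electronic energy above the complex of the two partners in the gas phase comes to 1.7 kcal/mol at B3LYP-D3(BJ)/def2-SVP, 3.1 kcal/mol at M06-2X/6-311+G(d,p), 3.3 kcal/mol at M06-2X/def2-TZVP, 3.4 kcal/mol at ωB97X-D/def2-SVP and 2.6 kcal/mol at ωB97M-V/def2-TZVP. The blind forecast of 5.0 kcal/mol for the barrier in electronic energy above the complex of the two partners at ωB97M-V/def2-TZVP//B3LYP-D3(BJ)/def2-SVP in the gas phase was 2.4 kcal/mol too high.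

The geometry comes next, and the transition state in the calculation has the endo shape. The optimised saddle point has a C2-C8 distance of 2.53 Å at the transition state. The forecast of 2.20 Å for C2-C8 was 0.33 Å too short. The same structure also carries an O9-C5 distance of 2.55 Å. The forecast of 2.45 Å for O9-C5 was 0.10 Å too short, which counts as a hit. The ring closes with a C2-C8 distance of 1.54 Å at the product end of the path and an O9-C5 distance of 1.42 Å. The whole step comes to a reaction energy of -64.2 kcal/mol in electronic energy between the minima at the two ends of the path at ωB97M-V/def2-TZVP//B3LYP-D3(BJ)/def2-SVP in the gas phase.

On the cost of reaching the saddle-point geometry, the electronic distortion energy of partner A at B3LYP-D3(BJ)/def2-SVP in the gas phase, 2.1 kcal/mol, is larger than that of partner B, 1.0 kcal/mol. Against this distortion stands an electronic interaction energy of -9.5 kcal/mol between the two distorted partners at the transition state at B3LYP-D3(BJ)/def2-SVP in the gas phase.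

How far the bonds have come is a separate question from how long they are. Charges are IAO charges and bond orders are Wiberg bond orders in the IAO basis, at B3LYP-D3(BJ)/def2-SVP. Between the partners, partner B has given up 0.04 e of charge at the transition state, and partner A has taken up 0.04 e of charge at the transition state. The two forming bonds have a C2-C8 bond order of 0.18 at the transition state and an O9-C5 bond order of 0.12. The two bonds drawn double in the partners stand at a C2-O6 bond order of 1.46 and a C8-C5 bond order of 1.72. C2-C8 has made 17% of its change in bond order, and O9-C5 has made 11% of its change in bond order. On average the two forming bonds stand at 14% of their change in bond order. The pair shows a synchronicity of 0.78 at the transition state. The blind forecast that the transition state would be early holds: the transition state is early.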